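Two bonds have to be made in `CC(=O)[N-:9][N+:5](C)=[CH2:6].COC(OC)[C:4]#[CH:3]>>COC(OC)[C:4]1=[CH:3][N:9](C(C)=O)[N:5](C)[CH2:6]1`: C6-C4 and N9-C3. Nothing has to come apart entirely: C6-N5 drops to a single bond, and C4-C3, drawn triple on the left, is drawn double on the right. Check that against the atoms, one by one.

Start with the left-hand partner, `[CH2:6]=[N+:5](C)[N-:9]C(C)=O`. C6 is a methylene end, double-bonded to N5. N5 carries a methyl group and a formal positive charge. N9, joined to N5, carries an acetyl group and a formal negative charge. Now the other partner, `[CH:3]#[C:4]C(OC)OC`. C3 is the terminal alkyne carbon and holds a hydrogen. C4 is the inner alkyne carbon, joined to a carbon that bears two methoxy groups.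

Every atom of both partners reappears in `COC(OC)[C:4]1=[CH:3][N:9](C(C)=O)[N:5](C)[CH2:6]1`, whose drawing has a ring of five atoms and no formal charges. Walk round that ring and test it: C4 is joined to C3, C3 to N9, N9 to N5, N5 to C6, and C6 back to C4. C4 keeps the carbon with the two methoxy groups, N9 keeps its acetyl group, and N5 keeps its methyl group.

The step drawn here, read from left to right, is a 1,3-dipolar cycloaddition of an azomethine imine to an alkyne.

A name is only a name; the atoms have to be followed. Two conventions come in for that. Here the level is B3LYP-D3(BJ)/def2-SVP in the gas phase, energies are told in electronic energy and a barrier is measured from the complex of the two partners, save where something else is named. The bond orders are of Wiberg's kind, in the IAO basis and the charges are IAO charges. The path runs in one stage.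

A sceptic wants the saddle point located. Where does the transition state lie? The transition state comes at 38% of the stretch of the path in which the bonds change. What do C6-C4 and N9-C3 look like at that place? 38% into the stretch of the path in which the bonds change, the electronic energy at B3LYP-D3(BJ)/def2-SVP in the gas phase stands at 9.7 kcal/mol above the complex of the two partners; C6-C4 is 2.30 Å long (bond order 0.26), N9-C3 is 2.27 Å long (0.25).

How high is the barrier? The calculation gives a 9.7 kcal/mol barrier above the complex of the two partners, in electronic energy at B3LYP-D3(BJ)/def2-SVP in the gas phase. Beside it stands a 13.4 kcal/mol barrier above the complex of the two partners, in electronic energy at ωB97M-V/def2-TZVP//B3LYP-D3(BJ)/def2-SVP in the gas phase.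

How much of the change in bond order has been made at that saddle point? At the transition state the two forming bonds stand, on average, at 24% of their change in bond order; under 40% counts as early and over 60% as late, so it is early; the per cent of the stretch measures something else, the place on the way.

How long are C6-C4 and N9-C3 further along the stretch? 97% into the stretch of the path in which the bonds change, the electronic energy at B3LYP-D3(BJ)/def2-SVP in the gas phase stands at 38.7 kcal/mol below the complex of the two partners; C6-C4 is 1.54 Å long (bond order 0.96), N9-C3 is 1.54 Å long (0.99).

Finished there? At 97% of that stretch the path is not yet at its end: the energy there lies 22.3 kcal/mol above the minimum at the product end of the path. The calculation finds a reaction energy that comes to -61.0 kcal/mol between the minima at the two ends of the path, in electronic energy at B3LYP-D3(BJ)/def2-SVP in the gas phase.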